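`O=[C:9]1[O:5][C@H:4]2[CH:7]=[CH:1][C@:6]1(Cl)[CH:2]=[C:8]2c1ccc(C(F)(F)F)cc1>>O=[C:9]=[O:5].FC(F)(F)c1ccc(-[c:8]2[cH:4][cH:7][cH:1][c:6](Cl)[cH:2]2)cc1`

`CC(C)(C)[C:8]1=[CH:2][C@:6]2(Cl)[C:9](=O)[O:5][C@H:4]1[CH:7]=[CH:1]2>>O=[C:9]=[O:5].CC(C)(C)[c:8]1[cH:4][cH:7][cH:1][c:6](Cl)[cH:2]1`

The two reactions shown share their class: either one, taken from left to right as drawn, is a retro-Diels-Alder loss of carbon dioxide from the bicyclic adduct of a 2-pyrone and an alkyne.

In both the 4-(trifluoromethyl)phenyl member and the tert-butyl member, the left-hand side is one bicyclic molecule, with chlorine on the bridgehead C6 and hydrogen on the bridgehead C4. Three bridges of two atoms each join these bridgeheads: C7 and C1, C8 and C2, and O5 and C9, where C9 also bears a carbonyl oxygen. C1-C7 and C2-C8 are drawn as double bonds. The right-hand side of each reaction holds two molecules: carbon dioxide and a substituted benzene ring. Carbon dioxide consists of C9, O5 and the carbonyl oxygen; the ring consists of C8, C4, C7, C1, C6 and C2.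

Two bonds break: C6-C9 and C4-O5. The right-hand side joins no pair of atoms that was unjoined on the left. O5-C9 rises to a double bond. C6-C1, C6-C2, C7-C4 and C4-C8 gain double-bond character, and C1-C7 and C2-C8 become bonds of the benzene ring.

The one group that is changed stands on C8 on both sides: the 4-(trifluoromethyl)phenyl member carries that aryl ring there, the tert-butyl member a tert-butyl group. C8 is next to C4, whose bond to O5 breaks, and C2 separates it from C6, whose bond to C9 breaks.

The level B3LYP-D3(BJ)/def2-SVP and the gas phase are common to the four reaction energies; the same structures, optimised at B3LYP-D3(BJ)/def2-SVP, are used for both kinds of energy, and the harmonic frequencies come from that level; one definition serves both members: right-hand side less left-hand side, taken between the separate, relaxed molecules of the two sides; a difference of 1.0 kcal/mol or less is too close to call; above that, the lower reaction energy is the more negative or less positive one; each free energy is that of ideal gases at 1 atm and 298.15 K; two product molecules have more free motion than the one reactant had, and only the free energy counts that gain of entropy.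

In electronic energy the reaction energy of the 4-(trifluoromethyl)phenyl member is -51.7 kcal/mol and that of the tert-butyl member -49.1 kcal/mol: a difference of 2.6 kcal/mol, and the 4-(trifluoromethyl)phenyl member lies lower.

The 4-(trifluoromethyl)phenyl member has a reaction energy of -64.7 kcal/mol in free energy, the tert-butyl member one of -62.4 kcal/mol: a difference of 2.3 kcal/mol, and the 4-(trifluoromethyl)phenyl member lies lower.

Run the tert-butyl member's reaction forwards and the 4-(trifluoromethyl)phenyl member's backwards, on paper: the energy of that exchange is the tert-butyl member's reaction energy less the 4-(trifluoromethyl)phenyl member's.

The shifts from electronic energy to free energy are -13.0 kcal/mol (the 4-(trifluoromethyl)phenyl member) and -13.3 kcal/mol (the tert-butyl member); that takes the difference from +2.6 kcal/mol to +2.3 kcal/mol: a change of 0.3 kcal/mol.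

From 245 reactions of this class 326 pairs were formed and counted: the median sizes are 13.4 kcal/mol for the shift of a reaction energy and 0.4 kcal/mol for the change of a difference; in eight pairs out of ten the change stays at 0.8 kcal/mol or less; of 247 pairs with a lower member in electronic energy, that member is still the lower in free energy in 213, the other one in none, and the call is too close in 34; this pair is part of that count.

Given a further pair from this class, the difference in electronic energy serves as the estimate in free energy, to within 0.8 kcal/mol eight times out of ten; the lower member stays the lower in 213 of 247 pairs that can be ranked; for a single reaction energy the median shift is 13.4 kcal/mol, two times the difference's 0.4 kcal/mol or more; whether the harmonic treatment is right in itself, these counts do not say.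

In this pair the difference changes by 0.3 kcal/mol, within the rule's 0.8 kcal/mol; and the 4-(trifluoromethyl)phenyl member keeps the lower reaction energy from electronic energy to free energy.

How often such an estimate holds was counted on some computed cases of the class; for further cases it may hold less often.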